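`[H]/[N:9]=[C:7](\[CH:4]=[C:6](N)N)[NH:3]N`

Two amino groups sit on C6, C4 next to it bears one hydrogen, and C7 on the far side of C4 carries a hydrazino group through N3 and a double bond to N9, which bears one hydrogen: `[H]/[N:9]=[C:7](\[CH:4]=[C:6](N)N)[NH:3]N>>N[C:6](N)([CH:4]=[C:7]=[NH:9])[NH:3]N`.

By its class are meant the steps of two public data sets, computed anew, that share its pattern of bonds formed, broken and changed in order between the same elements.

What is the reactant? It is an open chain of three carbons, C6, C4 and C7, with no ring as drawn. C6-C4 is its carbon-carbon double bond, and C7-C4 is a single bond. C7 has three neighbours: N3, N9 and C4. N3 bears one hydrogen and an amino group, and the whole hydrazino group is attached to the chain through N3 alone.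

Which bonds change? C6 and C7 are both bonded to C4 and not to each other, so the hydrazino group passes from one end of the chain to the other. N3-C7 breaks. N3-C6 forms. C6-C4 drops to a single bond. C7-C4 rises to a double bond. C7-N9 stands as a double bond in both drawings. No hydrogen changes place: C4, N3 and N9 each keep the one they bear.

Which atoms make up the ring at the saddle point? Four of the five labelled atoms form it, N3, C7, C4 and C6, and C7-N9 lies outside it.

What is new in the product? C6 now bears three nitrogen groups, the two amino groups and the hydrazino group, and C7 has just two neighbours, C4 and N9, with a double bond to each.

On geometries from B3LYP-D3(BJ)/def2-SVP throughout: electronic energies in the gas phase, with barriers from the minimum at the reactant end of the path.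

From M06-2X/def2-TZVP to ωB97M-V/def2-TZVP this step's barrier goes from 52.6 kcal/mol to 51.5 kcal/mol: by -1.1 kcal/mol. Of its class 181 steps are computed alike: for them that move has a median of -1.5 kcal/mol, and eight of ten lie between -2.2 kcal/mol and -0.9 kcal/mol: this step lies inside that span. A next step of this class computed alike: its barrier at M06-2X/def2-TZVP plus the class's median, give or take 0.7 kcal/mol, is what to expect at ωB97M-V/def2-TZVP: it held in eight of ten or more of these steps. On this step itself 52.6 kcal/mol with the median added gives 51.1 kcal/mol, 0.4 kcal/mol from the 51.5 kcal/mol at ωB97M-V/def2-TZVP: within that allowance; with nothing added the two barriers lie 1.1 kcal/mol apart; this step is one of the 181 steps counted.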